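`CC/[N:5]=[N+:1](\C)[N-:4]C(C)=O.Cl[C:9]#[CH:6]`

Two bonds have to be made, N5-C6 and N4-C9, in `CC/[N:5]=[N+:1](\C)[N-:4]C(C)=O.Cl[C:9]#[CH:6]>>CC[N:5]1[N:1](C)[N:4](C(C)=O)[C:9](Cl)=[CH:6]1`. As drawn, from left to right, this step is a 1,3-dipolar cycloaddition of an azimine to an alkyne. None of the bonds is drawn as broken outright. N5-N1 drops to a single bond, and the triple bond C6-C9 ends as a double bond. N5 carries the ethyl group and C6 the hydrogen; N4 carries the acetyl group and C9 the chlorine. The drawn product has a five-membered ring of three nitrogens and two carbons.

Anyone deciding whether to set this up wants one number for the climb to the saddle point. How high is it, and from which starting point is it counted? Does it move when the same structures go to another method? Does it move with a solvent around them?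

The ground rules come first: the level is ωB97M-V/def2-TZVP//B3LYP-D3(BJ)/def2-SVP in the gas phase and the energies are given in electronic energy, unless something else is named; a barrier is counted from the separated molecules. On those terms the calculation arrives at a barrier in electronic energy above the separated molecules at ωB97M-V/def2-TZVP//B3LYP-D3(BJ)/def2-SVP in the gas phase that comes to 12.5 kcal/mol. The two molecules also have a second possible start, the complex they form on meeting. The same saddle point then carries a barrier in electronic energy above the complex of the two partners at ωB97M-V/def2-TZVP//B3LYP-D3(BJ)/def2-SVP in the gas phase that comes to 20.6 kcal/mol. How far apart do the two starting points lie? Counted from the complex of the two partners the barrier in electronic energy at B3LYP-D3(BJ)/def2-SVP in the gas phase is 10.9 kcal/mol higher than counted from the separated molecules. Keep basis-set superposition in mind: with a double-zeta basis, partners that sit close use each other's basis functions, so the complex and the saddle point both come out a few kcal/mol too low relative to the separated molecules.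

Now the structures stay as they are and only the method changes. The barrier in electronic energy above the separated molecules in the gas phase, always with the saddle point and the minima on both sides as optimised at B3LYP-D3(BJ)/def2-SVP, comes to 7.2 kcal/mol at B3LYP-D3(BJ)/def2-SVP, 6.7 kcal/mol at B3LYP-D3(BJ)/6-31G(d), 6.6 kcal/mol at PBE0-D3(BJ)/def2-SVP, 14.9 kcal/mol at ωB97X-D/def2-TZVP and 12.5 kcal/mol at ωB97M-V/def2-TZVP. Taking the method of the optimisation as the reference, one swap at a time, in electronic energy in the gas phase, the change from B3LYP-D3(BJ)/def2-SVP to B3LYP-D3(BJ)/6-31G(d)//B3LYP-D3(BJ)/def2-SVP moves the barrier, counted from the separated molecules, by 0.5 kcal/mol, which counts as about the same. The next swap is this one: in electronic energy in the gas phase, the change from B3LYP-D3(BJ)/def2-SVP to PBE0-D3(BJ)/def2-SVP//B3LYP-D3(BJ)/def2-SVP moves the barrier, counted from the separated molecules, by 0.6 kcal/mol, which counts as about the same. Then comes the third: in electronic energy in the gas phase, the change from B3LYP-D3(BJ)/def2-SVP to ωB97X-D/def2-TZVP//B3LYP-D3(BJ)/def2-SVP raises the barrier, counted from the separated molecules, by 7.7 kcal/mol.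

Solvent is the last thing to vary. Acetonitrile goes first, and going from the gas phase to a conductor-like polarizable continuum model of acetonitrile at B3LYP-D3(BJ)/def2-SVP, in electronic energy, raises the barrier, counted from the separated molecules, by 2.9 kcal/mol. With its second model, going from the gas phase to the SMD (solvation model based on density) continuum model of acetonitrile at B3LYP-D3(BJ)/def2-SVP, in electronic energy, raises the barrier, counted from the separated molecules, by 1.3 kcal/mol. Toluene comes next, and going from the gas phase to a conductor-like polarizable continuum model of toluene at B3LYP-D3(BJ)/def2-SVP, in electronic energy, raises the barrier, counted from the separated molecules, by 1.6 kcal/mol. With its second model, going from the gas phase to the SMD (solvation model based on density) continuum model of toluene at B3LYP-D3(BJ)/def2-SVP, in electronic energy, moves the barrier, counted from the separated molecules, by 0.2 kcal/mol, which counts as about the same.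

Where does the step lead once the ring is closed? The path has a -48.1 kcal/mol reaction energy in electronic energy between the minima at the two ends of the path at B3LYP-D3(BJ)/def2-SVP in the gas phase. The step shows a -49.1 kcal/mol reaction energy in electronic energy between the minima at the two ends of the path at ωB97M-V/def2-TZVP//B3LYP-D3(BJ)/def2-SVP in the gas phase.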